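The ring to watch is the one the six reacting atoms form at the saddle point of `FC(F)(F)/[CH:4]=[CH:3]/[CH:5]=[CH2:7].O=C1NC(=O)[CH:9]=[CH:8]1>>O=C1NC(=O)[C@H:9]2[C@@H:4](C(F)(F)F)[CH:3]=[CH:5][CH2:7][C@@H:8]12`: C4, C3, C5 and C7 from the diene `C=C/C=C/C(F)(F)F`, C8 and C9 from the dienophile `O=C1C=CC(=O)N1`. The step drawn here, read from left to right, is a Diels-Alder reaction.

Reading the drawing: C7, the methylene end of the diene, meets C8, and C4, the carbon carrying the trifluoromethyl group, meets C9. So C7-C8 forms and C4-C9 forms. C3-C4 drops to a single bond, C7-C5 drops to a single bond, and C8-C9 drops to a single bond, while C5-C3 rises to a double bond. In the product `O=C1NC(=O)[C@@H:8]2[CH2:7][CH:5]=[CH:3][C@H:4](C(F)(F)F)[C@H:9]12` the trifluoromethyl group stands on C4, and C3 and C5 carry the remaining carbon-carbon double bond of the new ring. The saddle point is endo: the rest of the dienophile's ring, the ring that holds C8 and C9, points towards the diene's two inner carbons, C5 and C3.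

The saddle point and the minima on both sides were optimised at B3LYP-D3(BJ)/def2-SVP in the gas phase; every other level here is a single point on those structures. How high is the barrier at each level? How far apart do the numbers lie? And what happens to the reaction energy?

Unless something else is named, an energy here is an electronic energy at B3LYP-D3(BJ)/def2-SVP in the gas phase and a barrier is counted from the separated molecules. The saddle point comes out with a 6.8 kcal/mol barrier in electronic energy above the separated molecules at B3LYP-D3(BJ)/def2-SVP in the gas phase. The first single point gives an 18.7 kcal/mol barrier in electronic energy above the separated molecules at B3LYP/6-31G(d)//B3LYP-D3(BJ)/def2-SVP in the gas phase. The second gives a 5.1 kcal/mol barrier in electronic energy above the separated molecules at PBE0-D3(BJ)/def2-SVP//B3LYP-D3(BJ)/def2-SVP in the gas phase.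

Now the two ends of the step. The calculation has a -47.2 kcal/mol reaction energy in electronic energy between the separate, relaxed molecules of the two sides at B3LYP-D3(BJ)/def2-SVP in the gas phase. From the first single point comes a -35.3 kcal/mol reaction energy in electronic energy between the separate, relaxed molecules of the two sides at B3LYP/6-31G(d)//B3LYP-D3(BJ)/def2-SVP in the gas phase. From the second comes a -57.1 kcal/mol reaction energy in electronic energy between the separate, relaxed molecules of the two sides at PBE0-D3(BJ)/def2-SVP//B3LYP-D3(BJ)/def2-SVP in the gas phase.

Back to the barrier, with each single point set against the level of the geometry, in the same order. For the first, from B3LYP-D3(BJ)/def2-SVP to B3LYP/6-31G(d)//B3LYP-D3(BJ)/def2-SVP the barrier, counted from the separated molecules, rises by 11.9 kcal/mol; both barriers are in electronic energy in the gas phase. For the second, from B3LYP-D3(BJ)/def2-SVP to PBE0-D3(BJ)/def2-SVP//B3LYP-D3(BJ)/def2-SVP the barrier, counted from the separated molecules, falls by 1.7 kcal/mol; both barriers are in electronic energy in the gas phase.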